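Study notes, one step: `CC(C)[N:3]=[N+:9]=[N-:8].CS(=O)(=O)[C:5]#[N:7]>>CC(C)[n:3]1[n:9][n:8][n:7][c:5]1S(C)(=O)=O`.

Start with what sits on the reacting atoms. N3 carries the isopropyl group, N9 stands in the middle of the azide chain, and N8 is its terminal atom, with no substituent. C5 carries the methylsulfonyl group, and N7 is the bare end of the cyano group. As drawn, from left to right, this step is a 1,3-dipolar cycloaddition of an organic azide to a cyano group. Partner A is `CC(C)[N:3]=[N+:9]=[N-:8]`, which bears N3, N8 and N9, and partner B is `CS(=O)(=O)[C:5]#[N:7]`, which bears C5 and N7.

Two bonds form: N3-C5 and N8-N7. The product is a five-membered ring with the isopropyl and methylsulfonyl groups on adjacent ring atoms. Open questions for later me: how long are the new bonds at the saddle point, and which of them has come further? Which partner gives electrons? What does it cost to bend each partner into shape? How high is the barrier, and where does the step end?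

Geometry goes down on the page next. The optimised saddle point has N3-C5 at 1.84 Å and N8-N7 at 2.37 Å at the transition state. The path ends with N3-C5 measuring 1.35 Å at the product end of the path and N8-N7 measuring 1.35 Å.

Now for how far each bond has come, with one convention noted: charges are IAO charges and bond orders are Wiberg bond orders in the IAO basis, at B3LYP-D3(BJ)/def2-SVP. The bond order of N3-C5 at the transition state, 0.45, is larger than that of N8-N7, 0.24. N3-C5 has covered 34% of the way to its product bond order at the transition state, and N8-N7 has covered 18% of the way to its product bond order. The two forming bonds have made 26% of their change in bond order on average, and the transition state is early. Along the path the bonds change in one stage.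

What about the bonds already drawn in the two partners? The saddle point has a bond order of 2.22 for N9-N8 at the transition state and a bond order of 2.49 for C5-N7.

On to the electrons, beginning with the frontier orbitals. The gap from the HOMO of partner B to the LUMO of partner A at B3LYP-D3(BJ)/def2-SVP, 8.6 eV, is larger than the gap from the HOMO of partner A to the LUMO of partner B at B3LYP-D3(BJ)/def2-SVP, 5.6 eV. Next, the charges on the two atoms at the ends of the new bonds. N3 starts with -0.31 e on N3 at the reactant end of the path and reaches -0.15 e on N3 at the transition state. N7 starts with -0.17 e on N7 at the reactant end of the path and reaches -0.30 e on N7 at the transition state.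

Energies from here on. Unless the sentence names something else, read every energy as electronic energy at M06-2X/def2-TZVP on geometries from B3LYP-D3(BJ)/def2-SVP in the gas phase and every barrier as measured from the complex of the two partners. What about the price of bending the partners? The electronic distortion energy of partner A at B3LYP-D3(BJ)/def2-SVP in the gas phase, 16.3 kcal/mol, is larger than that of partner B, 8.5 kcal/mol. Against that stands an electronic interaction energy of -20.6 kcal/mol between the two distorted partners at the transition state at B3LYP-D3(BJ)/def2-SVP in the gas phase.

So how high is the pass? The calculation gives a 20.2 kcal/mol barrier in electronic energy above the complex of the two partners at M06-2X/def2-TZVP//B3LYP-D3(BJ)/def2-SVP in the gas phase.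

And where does the step end? The ring product sits at a reaction energy of -35.6 kcal/mol in electronic energy between the minima at the two ends of the path at M06-2X/def2-TZVP//B3LYP-D3(BJ)/def2-SVP in the gas phase.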